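`N#Cc1cccc([C@@H:5]([CH3:6])[O:3][CH:8]=[O:7])c1>>N#Cc1cccc([CH:5]=[CH2:6])c1.[O:3]=[CH:8][OH:7]`

`Fc1c(F)c(F)c([C@@H:5]([CH3:6])[O:3][CH:8]=[O:7])c(F)c1F>>Fc1c(F)c(F)c([CH:5]=[CH2:6])c(F)c1F.[O:3]=[CH:8][OH:7]`

The two reactions drawn here belong to one class: read from left to right, each is an ester pyrolysis (syn elimination of an acid from a carboxylic or carbonic ester).

What stays the same in the 3-cyanophenyl member and the pentafluorophenyl member is the reacting part of the molecule. Each reactant is a formate ester: C5 bears a methyl group, C6, and a hydrogen atom, and it is tied through O3 to the formyl carbon C8, whose double bond runs to O7. H6 is a hydrogen of that methyl group. In both reactions, H6-O7 forms, H6-C6 breaks and C5-O3 breaks. C6-C5 rises to a double bond, O3-C8 rises to a double bond, and C8-O7 drops to a single bond. The atoms H6, C6, C5, O3, C8 and O7 form a ring of six atoms at the transition state.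

The one group that is changed is the aryl ring on C5. It stands directly on a reacting atom, the carbon shared by the breaking C5-O3 bond and by C6-C5. The atoms of the ring itself take part in none of the bonds that change. In the 3-cyanophenyl member, the ring carries a cyano group at the meta position relative to C5. In the pentafluorophenyl member, each of the five remaining ring carbons carries a fluorine atom.

Each reaction gives two products. One is formic acid, the same molecule in both, which holds O3, C8, O7 and H6, with O3 as its double-bonded oxygen and the former H6 on O7. The other is an alkene with C5 and C6 as its double-bonded carbons, a terminal methylene at C6, and the member's aryl group on C5.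

No structure is optimised anew in the solvent model: the geometries are the gas-phase ones; gaps of 1.0 kcal/mol or less are left uncalled; the zero of both barriers is the reactant at its lowest located minimum; the numbers compared are electronic energies at B3LYP-D3(BJ)/def2-SVP.

In the gas phase the barrier is 44.4 kcal/mol for the 3-cyanophenyl member and 44.8 kcal/mol for the pentafluorophenyl member: 0.4 kcal/mol apart, and so too close to call.

The 3-cyanophenyl member comes to a barrier of 42.9 kcal/mol in a conductor-like polarizable continuum model of acetonitrile, the pentafluorophenyl member to one of 44.0 kcal/mol; the gap is 1.1 kcal/mol, and the lower barrier is the 3-cyanophenyl member's.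

The change from the gas phase to the conductor-like model of acetonitrile moves the 3-cyanophenyl member's barrier by -1.5 kcal/mol and the pentafluorophenyl member's by -0.8 kcal/mol; taken as the pentafluorophenyl member's barrier less the 3-cyanophenyl member's, the gap is +0.4 kcal/mol in the gas phase and +1.1 kcal/mol in the conductor-like model of acetonitrile, a move of 0.7 kcal/mol.

Across 204 counted pairs of 220 reactions in this class, the same change of medium moves a barrier by 0.6 kcal/mol in the median and a pair's gap by 0.6 kcal/mol, sizes without sign; eight of ten gaps move by 1.4 kcal/mol or less; taken over the 146 pairs whose gap is called in the gas phase: the same order in the conductor-like model of acetonitrile in 140, the other order in none, too close to call in 6; this pair is one of those counted.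

If a further pair of this class is in question, the gap in the conductor-like model of acetonitrile is estimated as the gap in the gas phase, plus or minus 1.4 kcal/mol in eight cases of ten; a barrier by itself moves by 0.6 kcal/mol in the median, no further than a gap (0.6 kcal/mol); how true the continuum model is lies outside these numbers.

This pair's gap moves by 0.7 kcal/mol, within the allowance of 1.4 kcal/mol; the order of the two is too close to call in the gas phase and called in the conductor-like model of acetonitrile, with the 3-cyanophenyl member the lower.

How often such an estimate holds was counted on some computed cases of the class; for further cases it may hold less often.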